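`C/[C:5](C1OCCO1)=[S+:4]\[O-:1].FC(F)(F)[CH:6]=[CH2:8]`

Let us start with what stays the same in both reactions. The partner on the left of the board is `C/[C:5](=[S+:4]\[O-:1])C1OCCO1` in each case. C5 carries a methyl group and a dioxolane ring and is double-bonded to S4. S4 is drawn cationic, and it carries O1, drawn anionic. The other partner is an alkene with a methylene end, C8, and a substituted end, C6. Across both reactions the bond changes are drawn alike. C5-C6 forms, O1-C8 forms, and C5-S4 and C6-C8 each drop to a single bond. C5, S4, O1, C8 and C6 end up in one ring of five atoms, so the methyl group and the dioxolane stay on C5 as ring substituents.

Now the one change. The trifluoromethyl member brings `[CH2:8]=[CH:6]C(F)(F)F`, with a trifluoromethyl group on C6. The formyl member brings `[CH2:8]=[CH:6]C=O`, with a formyl group on C6. The varied group therefore sits directly on a reacting atom, one end of the new bond C5-C6, and one atom away from C8.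

What does this group do to the barrier? And what does it do to the two new bonds at the transition state?

We begin with the energies: the level is ωB97M-V/def2-TZVP//B3LYP-D3(BJ)/def2-SVP in the gas phase and the energies are given in electronic energy, unless something else is named; a barrier is counted from the separated molecules. Setting one alkene against the other, from the formyl member to the trifluoromethyl member the barrier in electronic energy above the separated molecules at ωB97M-V/def2-TZVP//B3LYP-D3(BJ)/def2-SVP in the gas phase goes up by 4.2 kcal/mol, from 20.6 kcal/mol to 24.8 kcal/mol.

Let us look at the two transition states. Each is exo, with the reacting atoms in a ring of five atoms, and the formyl member's is also s-trans. For what comes next, charges are IAO charges and bond orders are Wiberg bond orders in the IAO basis, at B3LYP-D3(BJ)/def2-SVP. How much of their change have C5-C6 and O1-C8 made, and what charge sits on the four atoms they join? In the calculation, the two members are about the same in the mean share of their change in bond order that the two forming bonds have made, the charge on C5, the charge on O1, the charge on C6 and the charge on C8, all at the transition state. Where on the path do these saddle points stand? Here the transition state is early in both members.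

How evenly do the two new bonds change? At this point the members part: the synchronicity at the transition state of the trifluoromethyl member, 0.92, is larger than that at the transition state of the formyl member, 0.81.

And where does the step end? The products are `C[C@:5]1(C2OCCO2)[S:4][O:1][CH2:8][C@@H:6]1C(F)(F)F` and `C[C@@:5]1(C2OCCO2)[S:4][O:1][CH2:8][C@H:6]1C=O`, each with the varied group still on C6. Between the two sides of the step, the reaction energy in electronic energy between the separate, relaxed molecules of the two sides at ωB97M-V/def2-TZVP//B3LYP-D3(BJ)/def2-SVP in the gas phase for the formyl member, -31.6 kcal/mol, is higher than that for the trifluoromethyl member, -35.9 kcal/mol.

The barrier comes back at the geometry's own level, where the barrier in electronic energy above the separated molecules at B3LYP-D3(BJ)/def2-SVP in the gas phase for the formyl member, 8.8 kcal/mol, is lower than that for the trifluoromethyl member, 12.8 kcal/mol.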